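`CO[C:1](=[CH2:8])[O:7][CH2:6][C:5]#[C:2]c1cccnc1`

I begin with what stays the same. Both reactions run on one core. C1 carries a methoxy group and O7, and it has a double bond to the methylene C8. O7 is bonded to the methylene C6, C6 is joined to C5, and C5 is triple-bonded to C2. Here is the 3-pyridyl reaction: `CO[C:1](=[CH2:8])[O:7][CH2:6][C:5]#[C:2]c1cccnc1>>CO[C:1]([CH2:8][C:2](c1cccnc1)=[C:5]=[CH2:6])=[O:7]`. And here is the benzyl one: `CO[C:1](=[CH2:8])[O:7][CH2:6][C:5]#[C:2]Cc1ccccc1>>CO[C:1]([CH2:8][C:2](Cc1ccccc1)=[C:5]=[CH2:6])=[O:7]`.

I read the changes off the drawings. C8-C2 forms. O7-C6 breaks. C1-O7 rises to a double bond. C8-C1 drops to a single bond. C6-C5 gains double-bond character. C2, C5 and C6 end up as a chain of two double bonds, and C1 ends as the carbonyl carbon of an ester. At the transition state the reacting atoms form a ring of six atoms: C1, C8, C2, C5, C6 and O7.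

Now what differs. One group, on C2. In one member C2 bears a 3-pyridyl ring directly. In the other it bears a benzyl group, with a methylene between C2 and the phenyl ring. C2 gains a bond in this step, so the change sits right on a reacting atom. I write down what is open. Does the group touch the barrier? Does it touch the transition state?

The barrier comes next. Here the level is ωB97M-V/def2-TZVP//B3LYP-D3(BJ)/def2-SVP in the gas phase, energies are told in electronic energy and a barrier is measured from the minimum at the reactant end of the path, save where something else is named. In the calculation, from the benzyl member to the 3-pyridyl member the barrier in electronic energy above the minimum at the reactant end of the path at ωB97M-V/def2-TZVP//B3LYP-D3(BJ)/def2-SVP in the gas phase goes up by 1.4 kcal/mol, from 21.9 kcal/mol to 23.3 kcal/mol.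

Now each transition state. The group stands on C2, and C2 is one end of the forming bond. The bond to ask about next is C8-C2. Then comes O7-C6, the breaking bond. The bond orders are of Wiberg's kind, in the IAO basis, at B3LYP-D3(BJ)/def2-SVP. How far has C8-C2 come in each member? How far has O7-C6 come? How evenly do the two change? The two members are about the same in the mean share of their change in bond order that the two forming and breaking bonds have made, the share of its change in bond order that C8-C2 has made, the share of its change in bond order that O7-C6 has made and the synchronicity, all at the transition state.

Where on the path does the saddle point stand? The transition state is early in both members.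

Where does the step end? The calculation says that the reaction energy in electronic energy between the minima at the two ends of the path at ωB97M-V/def2-TZVP//B3LYP-D3(BJ)/def2-SVP in the gas phase for the benzyl member, -41.1 kcal/mol, and that for the 3-pyridyl member, -40.3 kcal/mol, are about the same.

One last look, through the method that built the geometries. The benzyl member has a 17.2 kcal/mol barrier in electronic energy above the minimum at the reactant end of the path at B3LYP-D3(BJ)/def2-SVP in the gas phase for the benzyl member. The 3-pyridyl member has an 18.7 kcal/mol barrier in electronic energy above the minimum at the reactant end of the path at B3LYP-D3(BJ)/def2-SVP in the gas phase for the 3-pyridyl member.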